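Boron and nitrogen stand bonded to each other at the centre of the reaction `N#Cc1ccc(C[N+:2]([B-:3](F)(F)[CH2:6][CH:8]=[CH2:4])=[CH2:7])cc1>>N#Cc1ccc(C[N:2]([B:3](F)F)[CH2:7][CH2:4][CH:8]=[CH2:6])cc1`. As drawn, from left to right, this step is a transfer of the allyl group from boron to the imine carbon within the adduct of an allylborane with an imine, over a ring of six, giving an aminoborane. In the reactant, B3 carries a formal negative charge and bears two fluorine atoms and the allyl group, attached through its methylene carbon C6. C8 is the internal carbon of that group, and C4 is its terminal carbon, joined to C8 by a double bond. N2 carries a formal positive charge and bears B3, a benzyl group with a cyano group at the para position of its benzene ring, and C7, a methylene carbon joined to N2 by a double bond. Beyond these bonds, C4 and C7 each bear two hydrogen atoms. Between these two methylene ends the new carbon-carbon bond C4-C7 forms, while C6-B3 breaks. C4-C8 drops to a single bond, C8-C6 rises to a double bond, and N2-C7 drops to a single bond. At the saddle point the reacting atoms form a ring of six atoms, with the chair shape. In the product, N2 and B3 carry no formal charge: B3 bears two fluorine atoms and N2, and N2 also bears the benzyl group and a chain that runs from C7 through C4 and C8 to the new terminal methylene carbon C6. The geometries come from B3LYP-D3(BJ)/def2-SVP; the barriers, electronic energies in the gas phase, count from the reactant at its lowest located minimum. 6.7 kcal/mol at M06-2X/def2-TZVP, 7.4 kcal/mol at ωB97M-V/def2-TZVP: this step's barrier moves by +0.7 kcal/mol between the two. The moves of 192 steps computed alike in its class have the median +0.9 kcal/mol; the middle eight tenths reach from +0.5 kcal/mol to +1.2 kcal/mol: this step lies inside that span. Take what M06-2X/def2-TZVP gives for the barrier of a next step computed alike, add the class's median, and the result estimates the ωB97M-V/def2-TZVP barrier within an allowance of 0.4 kcal/mol: of the steps counted, eight of ten or more bear that out. Left as it stands, this step's 6.7 kcal/mol at M06-2X/def2-TZVP lies 0.7 kcal/mol from its barrier at ωB97M-V/def2-TZVP; adding the median gives 7.6 kcal/mol and leaves 0.2 kcal/mol: within the allowance. This step is one of the 192 steps counted.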